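At the reactant end of the path two separate molecules stand side by side, with every bond still as drawn. One is `COC(=O)C[N+:3](=[CH2:7])[O-:5]`, in which N3 carries a formal positive charge, is doubly bonded to the methylene carbon C7 and singly bonded to the negatively charged O5; its third substituent is a methylene group that bears a methyl ester. The other is `CC/[CH:1]=[CH:9]/C=O`, an alkene whose carbon C1 holds an ethyl group and whose carbon C9 holds the aldehyde group. The product, `CC[C@@H:1]1[O:5][N:3](CC(=O)OC)[CH2:7][C@H:9]1C=O`, is a saturated ring of five atoms in which O5 is joined to C1 and C7 to C9.

Reading the two ends against each other fixes what has to happen. C7-C9 forms and O5-C1 forms. C7-N3 drops to a single bond, and C9-C1 drops to a single bond as well. At the transition state the reacting atoms form a ring of five atoms, and the arrangement studied is the exo one, with the unsaturated aldehyde s-trans.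

Three questions remain open once the structures have been read. Where along the path does the transition state lie? How long are the two new bonds there, and what bond order does each have? How high is the barrier?

Two conventions are needed for what comes next. On the bonding side, the bond orders are of Wiberg's kind, in the IAO basis. On the energy side, what follows is electronic energy at B3LYP-D3(BJ)/def2-SVP in the gas phase wherever nothing else is named, with each barrier counted from the complex of the two partners.

On the overall form of the profile, the path runs in one stage. The place to look is therefore the top of the single climb, and the things to look at are the two contacts that close the ring, from the methylene carbon to the carbon next to the aldehyde group and from the oxygen to the carbon bearing the ethyl group. In the calculation, 52% into the stretch of the path in which the bonds change, the electronic energy at B3LYP-D3(BJ)/def2-SVP in the gas phase stands at 14.7 kcal/mol above the complex of the two partners; C7-C9 is 2.25 Å long (bond order 0.34), O5-C1 is 1.99 Å long (0.42). As to the location of the saddle point, the transition state lies at 52% of the stretch of the path in which the bonds change, and judged by how far the bond changes have come, the transition state is early.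

The height of this point is the quantity a reader of the structures wants to estimate. The geometry's own level yields a barrier of 14.7 kcal/mol in electronic energy above the complex of the two partners at B3LYP-D3(BJ)/def2-SVP in the gas phase. A single-point evaluation on the same geometries returns a barrier of 16.6 kcal/mol in electronic energy above the complex of the two partners at ωB97M-V/def2-TZVP//B3LYP-D3(BJ)/def2-SVP in the gas phase.

How the two new bonds stand relative to each other along the path is documented by their individual midpoints. For the carbon-carbon contact, C7-C9 is half changed at 62% of the stretch of the path in which the bonds change; for the oxygen-carbon contact, O5-C1 is half changed at 56% of that stretch.

What remains is the product end, where the same two distances and bond orders are to be inspected again, alongside the energy of the closing ring. There, 99% into the stretch of the path in which the bonds change, the electronic energy at B3LYP-D3(BJ)/def2-SVP in the gas phase stands at 11.6 kcal/mol below the complex of the two partners; C7-C9 is 1.63 Å long (bond order 0.90), O5-C1 is 1.51 Å long (0.88).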